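`C/[N+:5]([O-:4])=[CH:8]/C1CC1.N#CC[C:7]#[CH:3]`

The bonds to make are C8-C3 and O4-C7, in this reaction: `C/[N+:5]([O-:4])=[CH:8]/C1CC1.N#CC[C:7]#[CH:3]>>C[N:5]1[O:4][C:7](CC#N)=[CH:3][C@@H:8]1C1CC1`. As drawn, from left to right, this step is a 1,3-dipolar cycloaddition of a nitrone to an alkyne. Atom by atom, then. On the nitrone side, N5 carries the formal plus charge and a methyl group, O4 carries the formal minus charge, and C8 is the carbon double-bonded to N5, with one hydrogen and a cyclopropyl ring of three carbons on it. On the alkyne side, C3 is the terminal carbon with its hydrogen, and C7 carries the cyanomethyl group, a methylene with the cyano group at its tip. C8 goes to C3 and O4 goes to C7, so a ring of five closes: N5, O4, C7, C3, C8. In the drawn ring the formal charges on N5 and O4 are gone, and C8 is a stereocentre. The methyl group stays on N5, and the cyclopropyl ring and the cyano group are drawn alike on both sides. Nothing is drawn as breaking outright: C8-N5 drops to a single bond, and C3-C7 goes from the triple bond of the alkyne to the double bond of the ring.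

Two things stay open for this reading: where the transition state lies and how high it stands. Conventions for later me: here the level is B3LYP-D3(BJ)/def2-SVP in the gas phase, energies are told in electronic energy and a barrier is measured from the complex of the two partners, save where something else is named. Bond orders are Wiberg bond orders in the IAO basis.

How far apart do C8 and C3, and O4 and C7, stand at a point on the climb? At 25% of the stretch of the path in which the bonds change, the electronic energy at B3LYP-D3(BJ)/def2-SVP in the gas phase is 13.4 kcal/mol above the complex of the two partners, with C8-C3 at 2.42 Å (bond order 0.15), O4-C7 at 2.27 Å (0.15). Where does the transition state lie? The transition state comes at 41% of the stretch of the path in which the bonds change. How far have the bond changes come there? Judged by how far the bond changes have come at the transition state, 31% on average (under 40% early, over 60% late), the transition state is early; the per cent of the stretch says where it lies on the way, which is another measure. And how high is the barrier? In the calculation the climb comes out as a 16.1 kcal/mol barrier at B3LYP-D3(BJ)/def2-SVP in the gas phase, in electronic energy, above the complex of the two partners. Right beside it stands a 17.8 kcal/mol barrier at ωB97M-V/def2-TZVP//B3LYP-D3(BJ)/def2-SVP in the gas phase, in electronic energy, above the complex of the two partners. The path runs in one stage.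

Now back to C8-C3 and O4-C7, on the way down from the saddle point. At 99% of the stretch of the path in which the bonds change, the electronic energy at B3LYP-D3(BJ)/def2-SVP in the gas phase is 29.5 kcal/mol below the complex of the two partners, with C8-C3 at 1.57 Å (bond order 0.95), O4-C7 at 1.43 Å (0.98). The path goes on beyond the point at 99% of that stretch: the energy there is still 11.8 kcal/mol above the minimum at the product end of the path. The calculation gives a reaction energy of -41.3 kcal/mol at B3LYP-D3(BJ)/def2-SVP in the gas phase, in electronic energy, between the minima at the two ends of the path.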